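The ring in which the bonds change has six atoms, and I find it by drawing the step: `CC[C:5]1=[CH:6][CH:7]=[CH:1]C1.c1coc([CH:9]=[O:8])n1>>CC[C@:5]12C[C@H:1]([CH:7]=[CH:6]1)[C@@H:9](c1ncco1)[O:8]2`. Four of the six are carbons of the ring diene `CC[C:5]1=[CH:6][CH:7]=[CH:1]C1`, namely C1, C7, C6 and C5; the other two are C9 and O8, the aldehyde carbon and oxygen of `[O:8]=[CH:9]c1ncco1`. C5 carries the ethyl group, and C9 carries the oxazole ring. The step drawn here, read from left to right, is a hetero-Diels-Alder reaction of a diene with a heterodienophile. Two bonds form, C1-C9 and C5-O8. In the same step C7-C6 rises to a double bond, C1-C7 drops to a single bond, C6-C5 drops to a single bond and C9-O8 drops to a single bond. The methylene between C1 and C5 becomes a bridge in the product `CC[C@@]12C=C[C@@H](C1)[C@@H](c1ncco1)O2`. The calculated transition state is the exo one.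

Anyone planning this step asks for one number: how high is the barrier? Yet one saddle point can carry several correct numbers. From which starting point is the barrier counted? What does a change of method do to it on the same structures? And what does a change of medium do?

The bookkeeping has to come before any energy. The setting, unless another is named: electronic energy, ωB97M-V/def2-TZVP//B3LYP-D3(BJ)/def2-SVP, the gas phase, with a barrier measured from the separated molecules. For the saddle point of this step the calculation arrives at a barrier that comes to 14.8 kcal/mol above the separated molecules, in electronic energy at ωB97M-V/def2-TZVP//B3LYP-D3(BJ)/def2-SVP in the gas phase.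

Where else can the count begin? The same saddle point also carries a barrier that comes to 18.7 kcal/mol above the complex of the two partners, in electronic energy at ωB97M-V/def2-TZVP//B3LYP-D3(BJ)/def2-SVP in the gas phase. How far apart do the two zeros lie at the level of the geometries? Counted from the complex of the two partners the barrier in electronic energy at B3LYP-D3(BJ)/def2-SVP in the gas phase is 6.4 kcal/mol higher than counted from the separated molecules. The depth of the complex is no sharp number here: in a double-zeta basis close partners borrow each other's basis functions, and that lowers both the complex and the transition state by a few kcal/mol against the separated molecules.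

Now go back to the separated molecules and leave every structure alone; what changes is the method used for the energy. The barrier in electronic energy above the separated molecules in the gas phase, always with the saddle point and the minima on both sides as optimised at B3LYP-D3(BJ)/def2-SVP, comes to 12.0 kcal/mol at B3LYP-D3(BJ)/def2-SVP, 14.4 kcal/mol at M06-2X/6-311+G(d,p), 12.6 kcal/mol at M06-2X/6-31G(d), 8.8 kcal/mol at PBE0-D3(BJ)/def2-SVP and 14.8 kcal/mol at ωB97M-V/def2-TZVP. Each of these can be set against the level of the geometries. To begin, from B3LYP-D3(BJ)/def2-SVP to M06-2X/6-311+G(d,p)//B3LYP-D3(BJ)/def2-SVP the barrier, counted from the separated molecules, rises by 2.4 kcal/mol; both barriers are in electronic energy in the gas phase. Next, from B3LYP-D3(BJ)/def2-SVP to M06-2X/6-31G(d)//B3LYP-D3(BJ)/def2-SVP the barrier, counted from the separated molecules, moves by 0.6 kcal/mol: the two values count as about the same; both barriers are in electronic energy in the gas phase. And from B3LYP-D3(BJ)/def2-SVP to PBE0-D3(BJ)/def2-SVP//B3LYP-D3(BJ)/def2-SVP the barrier, counted from the separated molecules, falls by 3.2 kcal/mol; both barriers are in electronic energy in the gas phase.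

One question from the start is still open. Here, going from the gas phase to a conductor-like polarizable continuum model of acetonitrile at B3LYP-D3(BJ)/def2-SVP, in electronic energy, moves the barrier, counted from the separated molecules, by 0.1 kcal/mol: the two values count as about the same. Also, going from the gas phase to a conductor-like polarizable continuum model of toluene at B3LYP-D3(BJ)/def2-SVP, in electronic energy, moves the barrier, counted from the separated molecules, by 0.1 kcal/mol: the two values count as about the same. And going from the gas phase to the SMD (solvation model based on density) continuum model of toluene at B3LYP-D3(BJ)/def2-SVP, in electronic energy, raises the barrier, counted from the separated molecules, by 1.4 kcal/mol.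

That leaves the question of where the step leads. The path has a reaction energy of -4.6 kcal/mol between the minima at the two ends of the path, in electronic energy at B3LYP-D3(BJ)/def2-SVP in the gas phase. The step has a reaction energy of -11.5 kcal/mol between the minima at the two ends of the path, in electronic energy at ωB97M-V/def2-TZVP//B3LYP-D3(BJ)/def2-SVP in the gas phase.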